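`C[CH2:9][CH2:4][CH:2](O)[CH3:6]`

The ring of atoms in which the bonds change has six members at the saddle point, running H6, C6, C2, C4, C9, H9 and back to H6, and it belongs to this step: `C[CH2:9][CH2:4][CH:2](O)[CH3:6]>>O[CH:2]=[CH2:6].C[CH:9]=[CH2:4].[H][H]`. In this step, as in every member of its class, a hydrogen-hydrogen bond forms, a carbon-carbon bond breaks, two carbon-hydrogen bonds break and two carbon-carbon single bonds become double bonds; the members are steps that start from one molecule, all from two public data sets and recomputed here. Of a structure only the changing bonds, and which of them have an atom in common, decide on membership; 8 non-hydrogen atoms is the largest member's size. The reactant is a secondary alcohol, an unbranched chain of five carbons with the hydroxyl group on C2. C2 bears that hydroxyl group, one hydrogen, the methyl carbon C6 and the methylene carbon C4. C4 is joined to C9, a second methylene carbon, and C9 carries the terminal methyl group of the chain. H6 is one of the three hydrogens on C6, and H9 is one of the two on C9. The atoms C6, C2, C4 and C9 make an unbroken carbon path with C2-C4 in its middle. C2-C4 breaks, which cuts the chain into a two-carbon piece and a three-carbon piece. C6-H6 and C9-H9 break, and H9-H6 forms, giving a hydrogen molecule. C2-C6 rises to a double bond in vinyl alcohol, where C2 now bears the hydroxyl group and one hydrogen, and C6 two hydrogens. C4-C9 rises to a double bond in propene, where C9 now bears the methyl group and one hydrogen, and C4 two hydrogens. The two barriers told here count from the minimum at the reactant end of the path; in this class one molecule passes through the saddle point; all at B3LYP-D3(BJ)/def2-SVP in the gas phase, the geometries and harmonic frequencies too. Vibrations keep half a quantum each even at absolute zero: the zero-point energy; its change on the way to the saddle point goes into the barrier. A correction of -7.5 kcal/mol leads from this step's barrier of 90.9 kcal/mol in electronic energy to 83.4 kcal/mol with zero-point energy. 32 steps of the class are counted: their median correction is -7.0 kcal/mol, and four of five run from -7.8 kcal/mol to -5.8 kcal/mol; this step's correction lies inside that range. To estimate a further step of this class, take 7.0 kcal/mol off its electronic barrier and expect to be within 1.2 kcal/mol, as for at least four in five counted steps. Checked on this step itself: 83.9 kcal/mol from the rule, 83.4 kcal/mol from the calculation, a distance of 0.5 kcal/mol, inside the margin. With the geometries unchanged, a better level, ωB97M-V/def2-TZVP, gives this step an electronic barrier of 99.4 kcal/mol.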